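A: In `COC(=O)[C:8]1=[CH:7][CH:10]=[C:5](C)[CH2:3][S:4](=O)(=O)[CH2:9]1>>COC(=O)[C:8](/[CH:7]=[CH:10]\[C:5](C)=[CH2:3])=[CH2:9].O=[S:4]=O`, C3-S4 and C9-S4 must break, and the sulfur leaves with its two oxygens.

B: And the carbon skeleton?

A: C3-C5, C10-C7 and C8-C9 rise to double bonds, while C5-C10 and C7-C8 drop to single bonds. The step drawn here, read from left to right, is a cheletropic loss of sulfur dioxide from a 2,7-dihydrothiepine 1,1-dioxide to a hexa-1,3,5-triene whose middle double bond is cis along the chain.

B: The ring as drawn has seven atoms. What sits near the reacting atoms?

A: The ester group stands on C8, beside C9. The methyl group stands on C5, beside C3.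

B: So the two carbons on sulfur have different neighbours. Does one bond go first, and is there an intermediate on the way?

A: The path has a single stage. The charges are IAO charges and the bond orders are of Wiberg's kind, in the IAO basis, at B3LYP-D3(BJ)/def2-SVP. As for the sequence, along the path C9-S4 changes before C3-S4.

B: What are the lengths at the saddle point?

A: The reactant ring has C3-S4 measuring 1.84 Å at the reactant end of the path. The saddle point, with a single imaginary frequency of 250i cm-1, has 2.16 Å for C3-S4 and 2.54 Å for C9-S4 at the transition state.

B: How far has each bond come?

A: C9-S4 has made 74% of its change in bond order, and C3-S4 has made 49% of its change in bond order. This is a late transition state.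

B: What remains of each bond there?

A: The bond order of C3-S4 at the transition state, 0.40, is larger than that of C9-S4, 0.19.

B: What happens at sulfur along the way?

A: The calculation has 1.92 e on S4 at the reactant end of the path and 1.47 e on S4 at the transition state.

B: How high is the barrier?

A: Barriers are counted from the reactant at its lowest located minimum; unless something else is named they are given in free energy (low modes after Grimme, 1 M), in the gas phase, at ωB97M-V/def2-TZVP//B3LYP-D3(BJ)/def2-SVP. For this step the calculation gives a 34.7 kcal/mol barrier at ωB97M-V/def2-TZVP//B3LYP-D3(BJ)/def2-SVP in the gas phase, in free energy (low modes after Grimme, 1 M), above the reactant at its lowest located minimum.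

B: And where does the step end?

A: The computed step ends with a reaction energy of 11.9 kcal/mol at ωB97M-V/def2-TZVP//B3LYP-D3(BJ)/def2-SVP in the gas phase, in free energy (low modes after Grimme, 1 M), between the separate, relaxed molecules of the two sides.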